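Look first at what sits on the reacting atoms in `N=[C:9](N)[NH2:3].C/[CH:1]=[N:2]\O>>[H]/N=[C:9](\N)[N:2](O)[C@H:1](C)[NH2:3]`. On the left, C9 carries three nitrogens: N3 as an amino group, a second amino group and an imino group. In the partner, C1 carries a methyl group and a hydrogen and is double-bonded to N2, and N2 bears a hydroxyl group. Now read the right-hand side. N3 sits on C1 as an amino group, and N2 is joined to C1, to C9 and to its hydroxyl group. So what does the drawing ask for? The bonds C1-N3 and N2-C9 form, C9-N3 breaks, and C1-N2 drops to a single bond. You can count C1, N2, C9 and N3 as the ring of four atoms at the transition state.

What can you expect from these groups? The forecaster judged C1 to be the electrophilic end of the double bond and N3 a reasonable nucleophile. It judged C9 to be a poor electrophile and N2 a modest nucleophile. The forecaster expected the path to begin with N3 closing on C1, and C1-N3 would change before N2-C9. Only then should N2 swing onto C9 and C9-N3 give way, which would make a path in two stages. The forecaster expected a central transition state, with C1-N3 largely made while C9-N3 would only be beginning to stretch. It expected a high barrier from poor orbital overlap in the four-membered ring, a weak electrophile at C9 and charge separation.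

Now follow the path. Barriers are counted from the complex of the two partners; unless something else is named they are given in electronic energy, in the gas phase, at B3LYP-D3(BJ)/def2-SVP. The bond orders are of Wiberg's kind, in the IAO basis.

Where does the transition state lie? The transition state lies at 39% of the stretch of the path in which the bonds change. For the bonds at N3 and N2, the calculation finds that at 39% of the stretch of the path in which the bonds change the electronic energy at B3LYP-D3(BJ)/def2-SVP in the gas phase is 69.5 kcal/mol above the complex of the two partners, with C1-N3 at 1.74 Å (bond order 0.61), N2-C9 at 2.02 Å (0.35), C9-N3 at 1.54 Å (0.82). The blind forecast that the transition state would be central holds: judged by how far the bond changes have come, the transition state is central. The climb to this transition state comes out as a 69.5 kcal/mol barrier in electronic energy above the complex of the two partners at B3LYP-D3(BJ)/def2-SVP in the gas phase. Beside it stands a 67.0 kcal/mol barrier in electronic energy above the complex of the two partners at ωB97M-V/def2-TZVP//B3LYP-D3(BJ)/def2-SVP in the gas phase. On the height of the climb, the blind forecast of 42.0 kcal/mol for the barrier in electronic energy above the complex of the two partners at B3LYP-D3(BJ)/def2-SVP in the gas phase lies 27.5 kcal/mol under the calculated value.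

Do the two bonds at N3 change together or one after the other? Along the path C1-N3 changes before C9-N3. In numbers, C1-N3 reaches half of its change at 34% of the stretch of the path in which the bonds change, and C9-N3 reaches half of its change at 64% of that stretch. Turning to the two new bonds, the blind forecast that C1-N3 would change before N2-C9 along the path has the numbers leaning its way: they put C1-N3 ahead, though not by enough on every measure for a firm call. The forecast that the path would run in two stages does not hold: the path has a single stage.

Turn now to the bonds at C9: at 75% of the stretch of the path in which the bonds change the electronic energy at B3LYP-D3(BJ)/def2-SVP in the gas phase is 54.6 kcal/mol above the complex of the two partners, with C1-N3 at 1.48 Å (bond order 0.96), N2-C9 at 1.60 Å (0.81), C9-N3 at 1.84 Å (0.39). At 75% of that stretch the path is not yet at its end: the energy there lies 45.8 kcal/mol above the minimum at the product end of the path. The whole step comes to a reaction energy of 8.8 kcal/mol in electronic energy between the minima at the two ends of the path at B3LYP-D3(BJ)/def2-SVP in the gas phase.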